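`CC[C:6]1=[CH:11][CH2:8][CH:4]=[C:5](C)[CH2:3]1`

An ethyl group on C6 and a methyl group on C5 stand next to C3, one of the two reacting carbons, in `CC[C:6]1=[CH:11][CH2:8][CH:4]=[C:5](C)[CH2:3]1>>CC[c:6]1[cH:11][cH:8][cH:4][c:5](C)[cH:3]1.[H][H]`. The step drawn here, read from left to right, is a loss of dihydrogen from a cyclohexa-1,4-diene to an arene. C3 is a methylene carbon joined to both of those substituted ring carbons. The other reacting carbon, C8, is a methylene carbon too, and it stands opposite C3 in the ring; its neighbours, C4 and C11, each bear one hydrogen and no other group. The reactant `CC[C:6]1=[CH:11][CH2:8][CH:4]=[C:5](C)[CH2:3]1` has its double bonds drawn between C4 and C5 and between C6 and C11. The bonds C3-H3 and C8-H8 break, and H3-H8 forms, which gives dihydrogen. New in the product `CC[c:6]1[cH:11][cH:8][cH:4][c:5](C)[cH:3]1` is the arene ring, in which C3 and C8 each bear one hydrogen. Counted from the reactant at its lowest located minimum: electronic energies, gas phase, geometries from B3LYP-D3(BJ)/def2-SVP throughout. This step's barrier reads 46.8 kcal/mol at B3LYP-D3(BJ)/def2-SVP and 50.6 kcal/mol at ωB97M-V/def2-TZVP, a move by +3.8 kcal/mol. That move has a median of +3.6 kcal/mol in its class (100 steps computed alike) and runs from +3.2 kcal/mol to +4.0 kcal/mol in eight of ten: this step lies inside that span. What carries over to a next step computed alike is the barrier at B3LYP-D3(BJ)/def2-SVP plus the class's median, with an allowance of 0.4 kcal/mol, as an estimate of the barrier at ωB97M-V/def2-TZVP: of the steps counted, eight of ten or more bear that out. If nothing is added, this step's barrier at B3LYP-D3(BJ)/def2-SVP is 3.8 kcal/mol off the one at ωB97M-V/def2-TZVP; the sum with the median, 50.4 kcal/mol, is 0.2 kcal/mol off, within the allowance. This step is one of the 100 steps counted.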